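The reactant `O=CC[N:2]([CH3:9])[CH3:7]` is a tertiary amine with an aldehyde group: N2 bears two methyl groups, C7 and C9, and a methylene group whose other neighbour is the aldehyde carbon. Each methyl carbon carries three hydrogens, among them H7 on C7 and H9 on C9. The molecule carries no formal charge. What does the step make of these atoms? The step as drawn is `O=CC[N:2]([CH3:9])[CH3:7]>>O=CC[N+:2](=[CH2:9])[CH2-:7].[H][H]`. A hydrogen-hydrogen bond forms, two carbon-hydrogen bonds break and a carbon-nitrogen single bond becomes a double bond: this step and the other members of its class, steps that start from one molecule, taken from two public data sets and computed anew, share this pattern of bonds. In the steps of one class the same bonds change and the same ones share an atom; the members have at most 7 non-hydrogen atoms.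

Which bonds change, and between which atoms? One hydrogen leaves each methyl group: C7-H7 breaks and C9-H9 breaks. H7 and H9 end up joined in the new bond H7-H9, and they depart as dihydrogen, `[H][H]`. At the saddle point the reacting atoms H9, H7, C7, N2 and C9 form a ring of five atoms.

What is new in the other product, `O=CC[N+:2](=[CH2:9])[CH2-:7]`? N2-C9 rises to a double bond, and N2 now bears a formal positive charge. C9 is left as a methylene end with two hydrogens. C7, also with two hydrogens, bears a formal negative charge. The drawing is an azomethine ylide, with the two charges on neighbouring atoms.

The geometries come from B3LYP-D3(BJ)/def2-SVP; the barriers, electronic energies in the gas phase, count from the minimum at the reactant end of the path. Between B3LYP-D3(BJ)/def2-SVP and ωB97M-V/def2-TZVP this step's barrier moves by +6.3 kcal/mol: from 69.3 kcal/mol to 75.6 kcal/mol. The class's own record, 49 steps computed alike: a median move of +8.4 kcal/mol, eight of ten from +6.3 kcal/mol to +10.4 kcal/mol: this step lies at the lower edge of that span. What carries over to a next step computed alike is the barrier at B3LYP-D3(BJ)/def2-SVP plus the class's median, with an allowance of 2.1 kcal/mol, as an estimate of the barrier at ωB97M-V/def2-TZVP: it held in eight of ten or more of these steps. This step's own two misses: 6.3 kcal/mol with nothing added, 2.1 kcal/mol with the median added (77.7 kcal/mol against 75.6 kcal/mol); the second is within the allowance. This step belongs to the 49 steps counted.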